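`C[C@@H:7](C1OCCO1)[C:4](=O)[CH:5]=[N+:3]=[N-:9]>>C[C@@H:7](C1OCCO1)[CH:5]=[C:4]=O.[N:3]#[N:9]`

`COC(=O)C[C@H:7](C)[C:4](=O)[CH:5]=[N+:3]=[N-:9]>>COC(=O)C[C@H:7](C)[CH:5]=[C:4]=O.[N:3]#[N:9]`

One class holds both reactions shown: taken from left to right as drawn, either one is a Wolff rearrangement.

Both reactions change bonds among the same five atoms: C7, C4, C5, N3 and N9. On the left-hand side of the 1,3-dioxolan-2-yl member and of the (methoxycarbonyl)methyl member stands one molecule, a diazo ketone. In it the carbonyl carbon C4 is bonded to C7 and to the diazo carbon C5, and C5 carries N3, with a positive formal charge, and the terminal N9, with a negative one. On the right-hand side stand two molecules: a ketene and dinitrogen. The new bond on the right-hand side is C7-C5, while C7-C4 and C5-N3 are lost. C4-C5 rises to a double bond, which gives the ketene unit on C5 and C4, and N3-N9, drawn double on the left, is a triple bond on the right. The one changed group stands on C7 on each side, and so on an atom whose bonds change. In the 1,3-dioxolan-2-yl member it is a five-membered ring with two oxygen atoms, joined through the carbon between them. In the (methoxycarbonyl)methyl member it is a methylene carbon that bears the methyl ester.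

One definition serves both members: right-hand side less left-hand side, taken between the separate, relaxed molecules of the two sides; the same structures, those optimised at B3LYP-D3(BJ)/def2-SVP, are used at both levels; which member has the lower, that is the more negative, reaction energy is said only for differences above 1.0 kcal/mol; the four reaction energies are electronic energies, computed for the gas phase.

At B3LYP-D3(BJ)/def2-SVP the reaction energy of the 1,3-dioxolan-2-yl member is -23.1 kcal/mol and that of the (methoxycarbonyl)methyl member -20.9 kcal/mol; the difference comes to 2.2 kcal/mol, and the lower value belongs to the 1,3-dioxolan-2-yl member.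

The 1,3-dioxolan-2-yl member has a reaction energy of -35.0 kcal/mol at ωB97M-V/def2-TZVP, the (methoxycarbonyl)methyl member one of -31.8 kcal/mol: a difference of 3.2 kcal/mol, and the 1,3-dioxolan-2-yl member lies lower.

The (methoxycarbonyl)methyl member's reaction energy less the 1,3-dioxolan-2-yl member's equals the energy of an exchange on paper, in which the (methoxycarbonyl)methyl member's reaction runs forwards and the 1,3-dioxolan-2-yl member's backwards.

On going from B3LYP-D3(BJ)/def2-SVP to ωB97M-V/def2-TZVP the reaction energy of the 1,3-dioxolan-2-yl member shifts by -11.9 kcal/mol, the one of the (methoxycarbonyl)methyl member by -10.9 kcal/mol; the difference between the two changes by 1.0 kcal/mol, from +2.2 kcal/mol to +3.2 kcal/mol.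

Within the class (135 counted pairs from 108 reactions), one reaction energy shifts by 11.5 kcal/mol and a pair's difference by 0.3 kcal/mol (median sizes); in eight pairs out of ten the difference changes by 0.9 kcal/mol at most; for the 63 pairs that can be ranked at B3LYP-D3(BJ)/def2-SVP, the ranking at ωB97M-V/def2-TZVP is the same in 55, reversed in none and too close to call in 8; this pair was itself counted.

On a further pair from this class, the difference at ωB97M-V/def2-TZVP can be put equal to the one at B3LYP-D3(BJ)/def2-SVP, a rule that is off by 0.9 kcal/mol or less eight times out of ten; the ranking is kept in 55 of 63 ranked pairs; for a single reaction energy the median shift is 11.5 kcal/mol, two times the difference's 0.3 kcal/mol or more; the accuracy of either level is not what these counts test.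

Held against that rule, this pair's difference changes by 1.0 kcal/mol, outside the rule's 0.9 kcal/mol; and the 1,3-dioxolan-2-yl member keeps the lower reaction energy from B3LYP-D3(BJ)/def2-SVP to ωB97M-V/def2-TZVP.

How often such an estimate holds was counted on some computed cases of the class; for further cases it may hold less often.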